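What can be read off the drawn structures before any number is consulted? The reactant `C[CH:7](C)[CH2:5][C:1]#[C:9][NH2:2]` carries an amino group, N2, on one alkyne carbon, C9. The other alkyne carbon, C1, bears the methylene carbon C5. C5 in turn is bonded to C7, a carbon with two methyl groups and one hydrogen. In the product `C[CH:7](C)[C:1]([C-:9]=[NH2+:2])=[CH2:5]` that same C7 sits on C1, C5 has become a terminal methylene carbon, and C9 is drawn with a negative formal charge next to a positively charged N2.

Which bonds have to change? C7-C1 forms. C7-C5 breaks. C5-C1 rises to a double bond. C9-C1 drops to a single bond, and N2-C9 rises to a double bond. C7, C5 and C1 are the three atoms that make up the ring at the saddle point, so the isopropyl carbon has to be held by two carbons at the same moment.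

What would one say without a calculation? The forecaster pictured the product as a carbene centre that only the amino group could partly rescue. It reasoned that trading a triple bond for this arrangement should cost a great deal of energy. The forecaster argued that both C5 and C1 would have to rehybridise while C7 bridges them, and that nitrogen could help only once the alkyne had been partly given up. It thought that an alkyl group should migrate reluctantly. From this the forecaster concluded that the barrier would be very large. It also expected a product-like saddle point, so that the new bond to C7 should be the closer contact and should be further along than the old one.

How long are the two contacts to C7? The calculation gives 1.94 Å for C7-C1 and 2.13 Å for C7-C5 at the transition state. On the forming bond: the forecast of 2.05 Å for C7-C1 came out 0.11 Å too long, which counts as a hit. On the breaking bond: the forecast of 2.15 Å for C7-C5 came out 0.02 Å too long, which counts as a hit.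

A distance alone does not say how much bonding is there, so a definition is needed: by bond order is meant the Wiberg bond order in the IAO basis, by charge the IAO charge, at B3LYP-D3(BJ)/def2-SVP on the data set's geometries. With it the calculation gives a bond order of 0.45 for C7-C1 at the transition state and a bond order of 0.43 for C7-C5. As shares of the whole change: C7-C1 has made 46% of its change in bond order, and C7-C5 has made 57% of its change in bond order. On the comparison of these two bonds: the blind forecast that C7-C1 would be further along than C7-C5 at the transition state has the numbers leaning against it: they put C7-C5 ahead, though not by enough on every measure for a firm call. And where does the saddle point stand between the two sides? By the calculation, on average the two forming and breaking bonds stand at 51% of their change in bond order at the transition state, and this is a central transition state.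

Has the rest of the skeleton responded? For the other three bonds the calculation finds a bond order of 1.37 for C5-C1 at the transition state, a bond order of 1.86 for C9-C1 and a bond order of 1.37 for N2-C9. Does the bridging carbon carry charge? The calculation puts -0.01 e on C7, beside -0.23 e on C5.

Only now does the question of height make sense, and it needs a convention: unless something else is named, an energy here is an electronic energy at B3LYP-D3/TZVP in the gas phase, and a barrier is counted from the reactant as the data set optimised it on its own. The RGD1 data set gives the energies, at B3LYP-D3/TZVP; ours, on the set's geometries, are the bond orders and charges, at B3LYP-D3(BJ)/def2-SVP; the set assigned the saddle point to this reaction with a trained classifier, and it reports no path followed from it at a DFT level. The calculation gives a barrier in electronic energy at B3LYP-D3/TZVP in the gas phase (above the reactant as the data set optimised it on its own) that comes to 77.8 kcal/mol. On that height: the blind forecast of 65.0 kcal/mol for the barrier in electronic energy at B3LYP-D3/TZVP in the gas phase (above the reactant as the data set optimised it on its own) came out 12.8 kcal/mol too low. How do the two sides compare? The calculation gives a reaction energy in electronic energy at B3LYP-D3/TZVP in the gas phase (between the molecules of the two sides, each as the data set optimised it on its own) that comes to 13.9 kcal/mol. For the way back the calculation gives a reverse barrier in electronic energy at B3LYP-D3/TZVP in the gas phase (above the product as the data set optimised it on its own) that comes to 63.9 kcal/mol.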